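The bonds that have to break in `CO[C@@H]1[C@@H]([N+](=O)[O-])[C@@H:8]2[C:7](=O)[O:1][C@H:9]1[CH:3]=[CH:2]2>>O=[C:7]=[O:1].CO[C@@H]1[C@@H]([N+](=O)[O-])[CH:8]=[CH:2][CH:3]=[CH:9]1` are C8-C7 and C9-O1, and no bond has to form between atoms not already joined. As drawn, from left to right, this step is a retro-Diels-Alder loss of carbon dioxide from the bicyclic adduct of a 2-pyrone and an alkene. The reactant is a bicyclic lactone with C8 and C9 as its bridgeheads. Three bridges of two atoms each join them: the lactone unit of C7 and O1, the alkene of C2 and C3, and a saturated pair of carbons. C8 carries a hydrogen and is bonded to C7, to C2 and to the carbon bearing the nitro group. C9 carries a hydrogen and is bonded to O1, to C3 and to the carbon bearing the methoxy group. C7 also bears a carbonyl oxygen, and C7-O1 rises to a double bond, which gives carbon dioxide. In the carbocycle that remains, C8-C2 and C3-C9 each rise to a double bond, and C2-C3 drops to a single bond. The level is B3LYP-D3(BJ)/def2-SVP throughout, and the kind of energy is electronic; a barrier is counted from the reactant at its lowest located minimum; no structure was relaxed in a solvent model: each such model acts on the gas-phase geometries as they are. The barrier of this step is 32.8 kcal/mol in the gas phase, 32.3 kcal/mol in a conductor-like polarizable continuum model of toluene, and the shift is -0.5 kcal/mol. Taking the 400 counted steps of the class together, eight of ten shifts lie from -1.2 kcal/mol to -0.3 kcal/mol, around a median of -0.9 kcal/mol; this step belongs to those counted and lies within that span. Turning to a further step of this class, the barrier in the conductor-like model of toluene is estimated as the one in the gas phase less 0.9 kcal/mol; the margin on that is 0.6 kcal/mol, the span's greatest distance from the median; the margin speaks of the shift alone and leaves open whether the continuum model is right; more than half of the median shift is margin here (0.6 kcal/mol of 0.9 kcal/mol): the direction carries to a further step, the size much less so. For the step at hand, 32.8 kcal/mol less 0.9 kcal/mol gives 31.9 kcal/mol; the calculation in the conductor-like model of toluene gives 32.3 kcal/mol; the gap, 0.4 kcal/mol, lies inside the margin; the barrier in the gas phase, left as it is, lies 0.5 kcal/mol from the value computed in the conductor-like model of toluene. B3LYP-D3(BJ)/def2-SVP puts this step's gas-phase barrier too low: on the same geometries ωB97M-V/def2-TZVP gives 40.5 kcal/mol.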